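`CC(=O)[C:2]#[N+:8][N-:3]C.C1CC1[N:6]=[CH2:4]`

Two bonds have to be made, C2-N6 and N3-C4, in `CC(=O)[C:2]#[N+:8][N-:3]C.C1CC1[N:6]=[CH2:4]>>CC(=O)[C:2]1=[N:8][N:3](C)[CH2:4][N:6]1C1CC1`. The step drawn here, read from left to right, is a 1,3-dipolar cycloaddition of a nitrile imine to an imine. No bond has to be broken outright. The nitrile imine is a chain of three atoms, C2, N8 and N3, with a triple bond drawn between C2 and N8 and a single bond drawn between N8 and N3. N8 carries the formal positive charge and N3 the formal negative charge. C2 bears an acetyl group, and N3 bears a methyl group. The imine has a double bond between N6 and C4; C4 is a methylene end with two hydrogens, and N6 bears a cyclopropyl group. C2-N8, drawn triple in the nitrile imine, is drawn double in the product, and N6-C4 drops to a single bond. The product as drawn carries no formal charge on N8 or N3. It has a ring of five atoms, running C2, N8, N3, C4, N6 and back to C2. N6 ends up with three single bonds to carbon: to C4, to C2 and to the cyclopropyl group. All barriers rest on electronic energies from B3LYP-D3(BJ)/def2-SVP; every structure stays as optimised in the gas phase; a solvent model changes the energy alone; as its zero a barrier has the separated molecules. For this step a barrier of 2.3 kcal/mol in a conductor-like polarizable continuum model of acetonitrile stands beside one of 2.1 kcal/mol in the SMD (solvation model based on density) continuum model of acetonitrile: the change of model shifts the barrier by -0.2 kcal/mol. Among the steps counted for the class, 38 in all, the shift of the barrier has -0.9 kcal/mol as its median and -1.5 kcal/mol to -0.3 kcal/mol as the span of eight in ten; this step belongs to those counted and lies above that span. Turning to a further step of this class, the estimate of the barrier in the SMD model of acetonitrile is the value in the conductor-like model of acetonitrile less 0.9 kcal/mol; the margin that goes with the estimate is 0.6 kcal/mol (so far does the span reach from its median); the margin is as wide as the shift scatters in the class and says nothing of a model's accuracy; the margin of this class is larger than half of its median shift (0.6 kcal/mol against 0.9 kcal/mol): in eight of ten counted steps the barrier shifts the same way, by -1.5 kcal/mol at one end and -0.3 kcal/mol at the other. Worked through for this step, 2.3 kcal/mol less 0.9 kcal/mol equals 1.4 kcal/mol; computed in the SMD model of acetonitrile, the barrier is 2.1 kcal/mol, so that 0.7 kcal/mol lies between the two, outside the margin; with nothing taken off the gap would be 0.2 kcal/mol: on this step the rule does worse than leaving the barrier as it is.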